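`CC[c:3]1[n:8][n:2](CC)[c:7](=O)[o:9]1`

An ethyl group sits on C3 and another on N2, and C7 carries a carbonyl oxygen, in the drawing `CC[c:3]1[n:8][n:2](CC)[c:7](=O)[o:9]1>>CC[C:3]#[N+:8][N-:2]CC.O=[C:7]=[O:9]`. As drawn, from left to right, this step is a loss of carbon dioxide from a 1,3,4-oxadiazol-2(3H)-one to a nitrile imine. The reactant is a five-membered ring of two carbons, two nitrogens and one oxygen. Going round it, C3 is bonded to N8, N8 to N2, N2 to C7, C7 to O9, and O9 back to C3. Two bonds of that ring are cut: C3-O9 breaks, and N2-C7 breaks. No pair of atoms that stands apart in the reactant is bonded in the products, and the single ring becomes two separate molecules. One product is an open chain, with an ethyl group on C3, then N8, then N2 with its ethyl group. C3 and N8 share a double bond in the ring and a triple bond in this chain. N8 bears a formal positive charge here and N2 a formal negative charge, whereas the reactant is drawn with no formal charges. The other product is carbon dioxide, made up of C7, O9 and the carbonyl oxygen. C7-O9 is a single bond in the ring and a double bond in carbon dioxide.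

The energies are electronic, in the gas phase; each reaction energy is taken between the separate, relaxed molecules of the two sides; both levels are run on one set of geometries, from B3LYP-D3(BJ)/def2-SVP. The reaction energy of this step is 46.3 kcal/mol at B3LYP/def2-SVP, 50.4 kcal/mol at B3LYP-D3(BJ)/def2-SVP: a shift of +4.1 kcal/mol. Among the 111 steps counted for this class, the median shift is +4.6 kcal/mol, with eight of ten between +3.9 kcal/mol and +5.1 kcal/mol; this step, one of those counted, lies inside that span. As to a further step of the class, the class's rule gives its reaction energy at B3LYP-D3(BJ)/def2-SVP as the one at B3LYP/def2-SVP plus 4.6 kcal/mol; the margin is 0.7 kcal/mol, as far as that span reaches from the median; such a margin covers the move from one level to the other and says nothing of the error left at the second. On this step: 46.3 kcal/mol plus 4.6 kcal/mol gives 50.9 kcal/mol; the calculation at B3LYP-D3(BJ)/def2-SVP has 50.4 kcal/mol; the difference, 0.5 kcal/mol, is inside the margin.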